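`CC(C)(C)O[C@:4]1(C)[CH:2]=[CH:1][CH2:9]1>>CC(C)(C)O/[C:4](C)=[CH:2]/[CH:1]=[CH2:9]`

`C[Si](C)(C)C[C@:4]1(C)[CH:2]=[CH:1][CH2:9]1>>C[Si](C)(C)C/[C:4](C)=[CH:2]/[CH:1]=[CH2:9]`

As drawn, from left to right, either reaction is an electrocyclic ring opening of a cyclobutene.

Both the tert-butoxy member and the (trimethylsilyl)methyl member start from the same kind of ring: four carbons and one double bond. Going round it, C4 is joined to C2, C2 is double-bonded to C1, C1 is joined to C9, and C9 closes back onto C4. C2 and C1 each carry one hydrogen, and C9 is a ring methylene. C4 carries no hydrogen: it holds a methyl group in both members and, beside it, the one group that is changed.

In both reactions C4-C9 breaks and the ring opens. C4-C2 rises to a double bond, C1-C9 rises to a double bond, and C2-C1 drops to a single bond.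

In the tert-butoxy member, the changed group is tied to C4 through oxygen, and that oxygen carries a tert-butyl group. In the (trimethylsilyl)methyl member, it is tied to C4 through a methylene carbon, which carries a silicon atom with three methyl groups. In each member the group sits directly on C4, an atom that loses a bond. Each product is an open-chain diene, with C9 as a terminal methylene at one end and C4, bearing the methyl group and the changed group, at the other.

Each structure is optimised at B3LYP-D3(BJ)/def2-SVP, and the harmonic frequencies are computed on it at the same level; a barrier means, for both members, the height above the reactant at its lowest located minimum; the barriers are given at B3LYP-D3(BJ)/def2-SVP, in the gas phase, all of them; gaps of 1.0 kcal/mol or less are left uncalled; 298.15 K and 1 atm, ideal gas, are the conditions of the free energies.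

The barriers in electronic energy are 24.6 kcal/mol for the tert-butoxy member and 32.6 kcal/mol for the (trimethylsilyl)methyl member: the two lie 8.0 kcal/mol apart, and the tert-butoxy member has the lower barrier.

For the tert-butoxy member the barrier in free energy is 23.1 kcal/mol, for the (trimethylsilyl)methyl member it is 30.7 kcal/mol; between the two lies a gap of 7.6 kcal/mol, the tert-butoxy member being the lower.

The tert-butoxy member's barrier moves by -1.5 kcal/mol from electronic energy to free energy, the (trimethylsilyl)methyl member's by -1.9 kcal/mol; the gap between the two, counted as the (trimethylsilyl)methyl member's barrier less the tert-butoxy member's, changes from +8.0 kcal/mol to +7.6 kcal/mol, by 0.4 kcal/mol.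

With 177 pairs of 120 reactions of this class counted, the sizes of the moves have these medians: 1.7 kcal/mol for a barrier, 0.4 kcal/mol for a gap; for eight of ten gaps the move is 0.7 kcal/mol or less; of the 110 pairs whose gap is called in electronic energy, the order in free energy is the same in 100, the reverse in none and too close to call in 10; the count takes in this pair too.

With a further pair of the class in view, the gap in free energy is usually found within 0.7 kcal/mol of the gap in electronic energy; the barriers themselves move at least twice as far: 1.7 kcal/mol in the median against 0.4 kcal/mol; these numbers leave aside how near the harmonic treatment comes to the truth.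

Here the gap moves by 0.4 kcal/mol, which is within the allowance of 0.7 kcal/mol; the pair's order holds: the tert-butoxy member has the lower barrier in electronic energy and in free energy.

How often such an estimate holds was counted on some computed cases of the class; for further cases it may hold less often.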